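`COC(=O)[N:6]=[N+:8]=[N-:5].CCOC(=O)C[C:9]#[CH:2]`

The forecaster thought first of the ester group on N6 and judged it the decisive substituent. The reaction under discussion joins two molecules: `COC(=O)[N:6]=[N+:8]=[N-:5].CCOC(=O)C[C:9]#[CH:2]>>CCOC(=O)C[c:9]1[n:6](C(=O)OC)[n:8][n:5][cH:2]1`. The step drawn here, read from left to right, is a 1,3-dipolar cycloaddition of an azide to an alkyne. Partner A is `COC(=O)[N:6]=[N+:8]=[N-:5]`, which bears N5, N6 and N8, and partner B is `[CH:2]#[C:9]CC(=O)OCC`, which bears C2 and C9.

The drawing can be read directly. N6 carries the ester group and is bonded to N8, and N8 is bonded to the terminal nitrogen N5. The drawn azide has a positive formal charge on N8 and a negative formal charge on N5. In partner B a triple bond joins C9 and C2. C2 bears a hydrogen atom, and C9 bears a methylene group attached to a second ester group. Two bonds form, N6-C9 and N5-C2. The drawn product holds a five-membered ring of three nitrogen atoms and two carbon atoms.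

The forecaster reasoned that the carbonyl group would pull electron density out of the azide and mistakenly took this to make N6 its electrophilic end, which in an azide is the terminal nitrogen N5. By the same mistake it thought that N5 would keep the greater donor character, which belongs to the substituted nitrogen N6. The forecaster judged that the methylene ester would have only a weak, insulated influence on the alkyne. It expected C2 to be the more accessible and more nucleophilic terminus. The forecaster inferred that N5-C2 would be the more advanced forming bond since it would join the two open ends and suit the dominant orbital interaction. N6-C9 should trail it since it would join the two substituted atoms. The forecaster pictured an azide already bent and an alkyne already bending at the saddle point. It concluded that the transition state would be central. The forecaster argued that an activated azide should bring the barrier beneath the usual thermal range. It reasoned that the unactivated alkyne and the distortion of both partners would still cost energy.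

The computed structure of the transition state has an N6-C9 distance of 2.24 Å at the transition state. The forecast of 2.30 Å for N6-C9 was 0.06 Å too long, which counts as a hit. Across the other new contact stands an N5-C2 distance of 2.11 Å. The forecast of 2.12 Å for N5-C2 was 0.01 Å too long, which counts as a hit. The path closes the ring with an N6-C9 distance of 1.38 Å at the product end of the path and an N5-C2 distance of 1.37 Å.

The bond orders are of Wiberg's kind, in the IAO basis and the charges are IAO charges, at B3LYP-D3(BJ)/def2-SVP. The new contacts appear as N6-C9 with a bond order of 0.24 at the transition state and N5-C2 with a bond order of 0.34. Two further bonds belong to this account, N8-N5 and C9-C2. N8-N5 lies in partner A and C9-C2 in partner B. The saddle point has N8-N5 with a bond order of 2.17 and C9-C2 with a bond order of 2.52. Progress can also be put as a share of the whole change in order for each new bond. N6-C9 stands at 20% of its change in bond order, and N5-C2 stands at 26% of its change in bond order. The two forming bonds have made 23% of their change in bond order on average. The blind forecast that the transition state would be central does not hold: this is an early transition state. The path has a single stage.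

The energy side of the step begins with what it costs to distort the two partners into their shapes at the saddle point. Unless something else is named, an energy here is a free energy (low modes after Grimme, 1 atm) at ωB97M-V/def2-TZVP on geometries from B3LYP-D3(BJ)/def2-SVP in the gas phase and a barrier is counted from the complex of the two partners. The electronic distortion energy of partner A at B3LYP-D3(BJ)/def2-SVP in the gas phase, 22.5 kcal/mol, is larger than that of partner B, 8.1 kcal/mol. Opposite these costs stands an electronic interaction energy of -21.1 kcal/mol between the two distorted partners at the transition state at B3LYP-D3(BJ)/def2-SVP in the gas phase. For the whole step the calculation reports a reaction energy that comes to -57.0 kcal/mol in free energy (low modes after Grimme, 1 atm) between the minima at the two ends of the path at ωB97M-V/def2-TZVP//B3LYP-D3(BJ)/def2-SVP in the gas phase.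

Next come four continuum treatments of the surroundings. At B3LYP-D3(BJ)/def2-SVP, in electronic energy, a conductor-like polarizable continuum model of acetonitrile in place of the gas phase raises the barrier, counted from the separated molecules, by 3.9 kcal/mol, and at B3LYP-D3(BJ)/def2-SVP, in electronic energy, the SMD (solvation model based on density) continuum model of acetonitrile in place of the gas phase raises the barrier, counted from the separated molecules, by 2.7 kcal/mol. At B3LYP-D3(BJ)/def2-SVP, in electronic energy, a conductor-like polarizable continuum model of toluene in place of the gas phase raises the barrier, counted from the separated molecules, by 2.2 kcal/mol, and at B3LYP-D3(BJ)/def2-SVP, in electronic energy, the SMD (solvation model based on density) continuum model of toluene in place of the gas phase moves the barrier, counted from the separated molecules, by 0.9 kcal/mol: the two values count as about the same.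

The height of the climb remains to be placed. Keeping the structures of the saddle point and of the minima on both sides as B3LYP-D3(BJ)/def2-SVP gave them, the barrier in free energy (low modes after Grimme, 1 atm) above the complex of the two partners in the gas phase is 21.6 kcal/mol at B3LYP-D3(BJ)/def2-SVP, 26.9 kcal/mol at M06-2X/6-311+G(d,p), 24.9 kcal/mol at M06-2X/6-31G(d), 25.3 kcal/mol at ωB97X-D/def2-SVP and 25.7 kcal/mol at ωB97M-V/def2-TZVP. The blind forecast of 24.5 kcal/mol for the barrier in free energy (low modes after Grimme, 1 atm) above the complex of the two partners at ωB97M-V/def2-TZVP//B3LYP-D3(BJ)/def2-SVP in the gas phase was 1.2 kcal/mol too low, which counts as a hit.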